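Student: What happens to the bonds when this cyclic dipole meets the alkene, and how high is the barrier on the way?

Tutor: Let us begin at the reactant end of the path, with the two structures as drawn and every bond where the drawing puts it. The reaction is `O=C1CC[N+:9](=[CH2:2])[N-:8]1.C[CH:7]=[CH2:6]>>C[C@@H:7]1[N:8]2C(=O)CC[N:9]2[CH2:2][CH2:6]1`. The step drawn here, read from left to right, is a 1,3-dipolar cycloaddition of an azomethine imine to an alkene.

Take the dipole on its own, `O=C1CC[N+:9](=[CH2:2])[N-:8]1`. It is a five-membered ring that holds two neighbouring nitrogen atoms, two methylene groups and a carbonyl carbon. N9 carries the formal positive charge and a double bond out of the ring to the methylene carbon C2. N8 carries the formal negative charge and is bonded to N9 and to the carbonyl carbon. So C2, N9 and N8 make up the chain that reacts. The other partner, `C[CH:7]=[CH2:6]`, has its double bond between C6, a methylene end, and C7, which bears the methyl group.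

Now set these beside the right-hand side, `C[C@@H:7]1[N:8]2C(=O)CC[N:9]2[CH2:2][CH2:6]1`. Comparing the drawings, C2-C6 forms and N8-C7 forms, so two new bonds join the partners. In the same drawings, C2-N9 drops to a single bond and C6-C7 drops to a single bond. The methyl group stays on C7, which is now bonded to N8. The drawn product has two five-membered rings that share the nitrogen-nitrogen bond.

To follow the path, we need two conventions. Bond orders are Wiberg bond orders in the IAO basis. In what comes next, unless something else is named, barriers are counted from the complex of the two partners and given in electronic energy, in the gas phase, at B3LYP-D3(BJ)/def2-SVP.

Look along the path at the pairs C2 with C6 and N8 with C7. 26% of the way along the stretch of the path in which the bonds change, the electronic energy at B3LYP-D3(BJ)/def2-SVP in the gas phase lies 8.5 kcal/mol above the complex of the two partners; C2-C6 measures 2.42 Å (bond order 0.18), N8-C7 measures 2.46 Å (0.13).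

Where does the transition state lie? 42% of the stretch of the path in which the bonds change lies before the transition state.

How high does it stand? The calculation gives a 10.8 kcal/mol barrier above the complex of the two partners, in electronic energy at B3LYP-D3(BJ)/def2-SVP in the gas phase. Beside it stands a 14.2 kcal/mol barrier above the complex of the two partners, in electronic energy at ωB97M-V/def2-TZVP//B3LYP-D3(BJ)/def2-SVP in the gas phase.

How far have the two new bonds come at that point? Early or late is judged here by the bond orders: on average the two forming bonds have come 33% of their way at the transition state (early under 40%, late over 60%), which makes it early; the place on the way, in per cent of the stretch, is a second measure. The path runs in one stage.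

Now go on toward the product side and read C2-C6 and N8-C7 once more. 99% of the way along the stretch of the path in which the bonds change, the electronic energy at B3LYP-D3(BJ)/def2-SVP in the gas phase lies 25.8 kcal/mol below the complex of the two partners; C2-C6 measures 1.55 Å (bond order 0.98), N8-C7 measures 1.60 Å (0.88). The point at 99% of that stretch is not the path's end: its energy stands 9.9 kcal/mol above the minimum at the product end of the path. For the step drawn, the calculation finds a -35.7 kcal/mol reaction energy between the minima at the two ends of the path, in electronic energy at B3LYP-D3(BJ)/def2-SVP in the gas phase.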